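`CC(=O)[C@H:3]1[C:6](=O)[O:4][C:1]1=C(C)C`

The bonds to be made and broken are those among C3, C6, O4 and C1 in `CC(=O)[C@H:3]1[C:6](=O)[O:4][C:1]1=C(C)C>>CC(=O)[CH:3]=[C:6]=O.CC(C)=[C:1]=[O:4]`.

As drawn, from left to right, this step is a [2+2] cycloreversion of a 4-alkylidene beta-lactone to two ketenes.

What is the reactant? It is a ring of four atoms: C3, C6, O4 and C1, in that order around the ring, with C1 joined back to C3. The ring holds one oxygen, O4, and three carbons. The acetyl group and the exocyclic double bond stand on the two carbons that flank C3-C1.

What sits at each reacting atom? C3 bears a hydrogen and the acetyl group, and it is the one stereocentre of the molecule as drawn. C6 is a carbonyl carbon, with its oxygen outside the ring, and it is bonded to the ring oxygen O4. O4 bears nothing beyond its two ring bonds. C1 bears the exocyclic double bond to a carbon with two methyl groups.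

Which bonds change? C3-C1 breaks and C6-O4 breaks. These two bonds stand opposite each other in the ring, so the ring falls into two fragments, one holding C3 and C6, the other O4 and C1. No bond joins two atoms that were apart in the reactant. C3-C6 rises to a double bond, and O4-C1 rises to a double bond.

What is new in the products? The ring is gone, and two ketenes stand in its place. In `CC(=O)[CH:3]=[C:6]=O`, C6 now bears double bonds to C3 and to its oxygen, and C3 keeps its hydrogen and the acetyl group. In `CC(C)=[C:1]=[O:4]`, C1 now bears double bonds to O4 and to the carbon with the two methyl groups.

On geometries from B3LYP-D3(BJ)/def2-SVP throughout: electronic energies in the gas phase, with barriers from the reactant at its lowest located minimum. +4.1 kcal/mol: by so much this step's barrier moves from B3LYP-D3(BJ)/def2-SVP, 49.0 kcal/mol, to ωB97M-V/def2-TZVP, 53.1 kcal/mol. Among the 54 steps of its class computed alike the median move is +2.0 kcal/mol; between +0.8 kcal/mol and +3.5 kcal/mol lie eight of ten: this step lies over the upper end of that span. What to allow for on a next step of this class computed alike: 1.5 kcal/mol around the barrier at B3LYP-D3(BJ)/def2-SVP with the class's median added, as in eight of ten or more of these steps. For this step the sum is 51.0 kcal/mol and the barrier at ωB97M-V/def2-TZVP 53.1 kcal/mol: 2.1 kcal/mol apart, outside the allowance; taken as it is, the barrier at B3LYP-D3(BJ)/def2-SVP misses that at ωB97M-V/def2-TZVP by 4.1 kcal/mol; this step is one of the 54 steps counted.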